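What, exactly, is drawn? In `Fc1cccc([N:2]=[N+:7]=[N-:4])c1` the fluorinated aryl ring sits on N2, N7 stands in the middle of the chain, and N4 is the bare terminal nitrogen. In `COC(=O)[CH:6]=[CH2:5]` the ester group sits on C6, and C5 is a methylene end. So each molecule brings a substituted end, N2 or C6, and a bare end, N4 or C5.

Which atoms can meet? Two pairings are open. The substituted carbon at terminal nitrogen path joins C6 to N4 and C5 to N2: `Fc1cccc([N:2]=[N+:7]=[N-:4])c1.COC(=O)[CH:6]=[CH2:5]>>COC(=O)[C@H:6]1[N:4]=[N:7][N:2](c2cccc(F)c2)[CH2:5]1`. The substituted carbon at substituted nitrogen path joins C6 to N2 and C5 to N4: `Fc1cccc([N:2]=[N+:7]=[N-:4])c1.COC(=O)[CH:6]=[CH2:5]>>COC(=O)[C@H:6]1[N:2](c2cccc(F)c2)[N:7]=[N:4][CH2:5]1`. Two bonds form in each, and each closes a five-membered ring of N2, N7, N4, C5 and C6.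

What would one expect from these structures alone? The forecaster reasoned that the filled orbital of the azide would push into the empty orbital of the alkene. It reasoned that N2 would share its density with the ring and, mistakenly, that the largest lobe of the filled orbital would sit on N4; in an azide that lobe sits on the substituted nitrogen, here N2. The forecaster thought that the ester group would leave the empty orbital largest on C5. From its mistaken premise about the azide, it argued that the best match would pair N4 with C5 and force N2 onto C6. The forecaster expected that the substituted carbon at substituted nitrogen path would have the lower barrier.

Energies need a convention: unless something else is named, barriers are counted from the separated molecules and given in electronic energy, in the gas phase, at ωB97M-V/def2-TZVP//B3LYP-D3(BJ)/def2-SVP. The blind forecast that the substituted carbon at substituted nitrogen path would have the lower barrier does not hold: the barrier in electronic energy above the separated molecules at ωB97M-V/def2-TZVP//B3LYP-D3(BJ)/def2-SVP in the gas phase on the substituted carbon at substituted nitrogen path, 15.9 kcal/mol, and that on the substituted carbon at terminal nitrogen path, 16.4 kcal/mol, are about the same.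

How much weight can a gap of this kind carry? The barrier in electronic energy above the separated molecules at ωB97M-V/def2-TZVP//B3LYP-D3(BJ)/def2-SVP in the gas phase of the substituted carbon at terminal nitrogen path and that of the substituted carbon at substituted nitrogen path lie 0.5 kcal/mol apart, which counts as about the same. The substituted carbon at substituted nitrogen path and the substituted carbon at terminal nitrogen path lie too close to name a winner.

What do the two saddle points share? In both, the reacting atoms form a ring of five atoms, and the carbonyl group on C6 is s-cis. Where do they differ in shape? For the pairing that puts C5 on N2, N2-C5 at the transition state of the substituted carbon at terminal nitrogen path, 2.06 Å, is shorter than N4-C6, 2.22 Å. In the rival pairing, N4-C5 at the transition state of the substituted carbon at substituted nitrogen path, 1.99 Å, is shorter than N2-C6, 2.20 Å.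

Charges and progress along the path need a definition too: the bond orders are of Wiberg's kind, in the IAO basis and the charges are IAO charges, at B3LYP-D3(BJ)/def2-SVP. How far along do these structures stand? The transition state is early in both paths.

Does charge tell them apart? At the aryl nitrogen, the charge on N2 at the transition state of the substituted carbon at terminal nitrogen path, -0.15 e, is more positive than that at the transition state of the substituted carbon at substituted nitrogen path, -0.18 e. At the terminal nitrogen, the charge on N4 at the transition state of the substituted carbon at substituted nitrogen path, -0.13 e, and that at the transition state of the substituted carbon at terminal nitrogen path, -0.13 e, are about the same. The two carbons show a charge of -0.21 e on C5 at the transition state of the substituted carbon at terminal nitrogen path and a charge of -0.21 e on C6. Across the fork, the same carbons carry a charge of -0.25 e on C5 at the transition state of the substituted carbon at substituted nitrogen path and a charge of -0.16 e on C6.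

What of the ring products, `COC(=O)[C@@H]1CN(c2cccc(F)c2)N=N1` and `COC(=O)[C@@H]1CN=NN1c1cccc(F)c1`? The reaction energy in electronic energy between the separate, relaxed molecules of the two sides at ωB97M-V/def2-TZVP//B3LYP-D3(BJ)/def2-SVP in the gas phase on the substituted carbon at substituted nitrogen path, -29.1 kcal/mol, and that on the substituted carbon at terminal nitrogen path, -28.6 kcal/mol, are about the same.

A sceptic will ask for a second reading of the same two barriers. The barrier in electronic energy above the separated molecules at B3LYP-D3(BJ)/def2-SVP in the gas phase on the substituted carbon at substituted nitrogen path, 9.3 kcal/mol, is lower than that on the substituted carbon at terminal nitrogen path, 10.6 kcal/mol.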